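`[CH2:4]=[N+:8]=[N-:6].CC(C)C[CH:1]=[C:7](C)C>>CC(C)C[C@@H:1]1[CH2:4][N:8]=[N:6][C:7]1(C)C`

`[CH2:4]=[N+:8]=[N-:6].COC(OC)[CH:1]=[C:7](C)C>>COC(OC)[C@@H:1]1[CH2:4][N:8]=[N:6][C:7]1(C)C`

Each of the two reactions drawn here, read from left to right, is a 1,3-dipolar cycloaddition of a diazo compound to an alkene.

The single change: the group on C1 is isobutyl in the isobutyl member and dimethoxymethyl in the dimethoxymethyl member. Everything else in the two drawings is identical. One partner in each is diazomethane: C4 is its carbon, N8 the central nitrogen with the formal plus charge, N6 the terminal nitrogen with the formal minus charge. The other partner is an alkene with its double bond between C1 and C7. C7 carries two methyl groups; C1 carries one hydrogen and the varied group. In the isobutyl member that group joins C1 through a methylene carbon, which is bonded to a carbon with two methyl groups. In the dimethoxymethyl member it joins C1 through a carbon bearing two methoxy groups and one hydrogen. The bond changes are the same for both: two bonds form, C4-C1 and N6-C7. C4-N8 drops to a single bond and C1-C7 drops to a single bond; N8-N6 is drawn double on both sides. No bond is drawn as broken outright. The varied group sits directly on C1, an atom that gains a bond. Each product is a neutral five-membered ring of C1, C4, N8, N6 and C7, with a double bond between the nitrogens, two methyl groups on C7 and the varied group on C1.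

No structure is optimised anew for the other kind of energy: geometries and harmonic frequencies are those of B3LYP-D3(BJ)/def2-SVP; gaps of 1.0 kcal/mol or less are left uncalled; the level and the medium stay the same throughout: B3LYP-D3(BJ)/def2-SVP, in the gas phase; either member's barrier starts from the separated molecules; zero-point-corrected means that the zero-point energy of the harmonic vibrations is added to the electronic energy.

In electronic energy one finds a barrier of 16.4 kcal/mol for the isobutyl member and of 13.8 kcal/mol for the dimethoxymethyl member; the gap is 2.6 kcal/mol, and the lower barrier is the dimethoxymethyl member's.

The isobutyl member's barrier stands at 18.0 kcal/mol and the dimethoxymethyl member's at 15.7 kcal/mol in the zero-point-corrected energy; between the two lies a gap of 2.3 kcal/mol, the dimethoxymethyl member being the lower.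

With the change of the kind of energy the isobutyl member's barrier moves by +1.6 kcal/mol and the dimethoxymethyl member's by +1.9 kcal/mol: the gap (the dimethoxymethyl member's barrier less the isobutyl member's) goes from -2.6 kcal/mol to -2.3 kcal/mol and so moves by 0.3 kcal/mol.

For the 144 pairs counted in this class, which 164 reactions make up, a single barrier moves by a median of 1.9 kcal/mol, the gap of a pair by a median of 0.2 kcal/mol, signs left aside; eight of ten gaps stay within 0.3 kcal/mol; of the 120 pairs whose gap is called in electronic energy, the order in the zero-point-corrected energy is the same in 120, the reverse in none and too close to call in none; the class's count takes in this pair too.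

Should a further pair of this class come up, the gap in electronic energy stands for the gap in the zero-point-corrected energy, give or take 0.3 kcal/mol in eight cases of ten; against a gap's 0.2 kcal/mol, a barrier's own median move is 1.9 kcal/mol: twice as much or more; the 0.3 kcal/mol comes from the spread of the gaps' moves and says nothing of the error of the harmonic treatment.

This pair's gap moves by 0.3 kcal/mol, within the allowance of 0.3 kcal/mol; the dimethoxymethyl member has the lower barrier in electronic energy and in the zero-point-corrected energy alike: the order holds.

How often such an estimate holds was counted on some computed cases of the class; for further cases it may hold less often.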